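Notes for later on one step: `O=C1CC[N+:3](=[CH2:9])[N-:1]1.CN(C)C(=O)[C:4]#[CH:5]>>CN(C)C(=O)[C:4]1=[CH:5][CH2:9][N:3]2CCC(=O)[N:1]21`.

On first sight of these structures the forecaster thought that the methylene carbon C9 would be the electrophilic end of the iminium and that the anionic N1 would be the nucleophilic end.

The step drawn here, read from left to right, is a 1,3-dipolar cycloaddition of an azomethine imine to an alkyne.

Partner A is `[CH2:9]=[N+:3]1CCC(=O)[N-:1]1`, which bears N1, N3 and C9, and partner B is `[CH:5]#[C:4]C(=O)N(C)C`, which bears C4 and C5.

Reading the drawing: partner A is already a five-membered ring, and C9 is the exocyclic carbon on N3. N3 carries the formal plus charge and N1 the formal minus charge. N1 is bonded to the ring carbonyl carbon. In partner B, C4 bears the dimethylamide group and C5 bears the terminal hydrogen. Two bonds form, C9-C5 and N1-C4. C9-N3 drops to a single bond, and C5-C4 is drawn triple in partner B and double in the product. The product as drawn holds two five-membered rings that share a nitrogen-nitrogen bond.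

The forecaster reasoned that the amide carbonyl would pull density away from C4 and that C5 would carry the larger orbital lobe. The forecaster pictured C5 as the most polarizable alkyne carbon and C9 as a strongly electrophilic partner for it. The anionic N1 would then close onto C4 next to the carbonyl. It reasoned that the two ends of partner A were so different in character that the two new bonds should develop out of step. The C9-C5 contact should be the more advanced one at the transition state, while N1-C4 should still be long there. The forecaster argued from this to a length for each of the two bonds.

For the barrier, the forecaster reasoned that a reactive dipole would have a small gap to an activated alkyne and that the ring would hold its ends in the right geometry. It reasoned that turning a triple bond into a ring double bond and two sigma bonds would be strongly downhill. The forecaster concluded that this should push the transition state toward the reactant side and that it should be early with both forming bonds still long.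

Now the calculation. Here the level is ωB97M-V/def2-TZVP//B3LYP-D3(BJ)/def2-SVP in the gas phase, energies are told in electronic energy and a barrier is measured from the separated molecules, save where something else is named. How high is the climb? As a cross-check there is a barrier of 3.3 kcal/mol at ωB97X-D/6-311+G(d,p)//B3LYP-D3(BJ)/def2-SVP in the gas phase, in electronic energy, above the separated molecules. The main figure is a barrier of 3.4 kcal/mol at ωB97M-V/def2-TZVP//B3LYP-D3(BJ)/def2-SVP in the gas phase, in electronic energy, above the separated molecules. The blind forecast of 13.0 kcal/mol for the barrier in electronic energy above the separated molecules at ωB97M-V/def2-TZVP//B3LYP-D3(BJ)/def2-SVP in the gas phase lies 9.6 kcal/mol over the calculated value.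

Over the whole step there is a reaction energy of -60.1 kcal/mol at ωB97M-V/def2-TZVP//B3LYP-D3(BJ)/def2-SVP in the gas phase, in electronic energy, between the separate, relaxed molecules of the two sides.

Next, the geometry of the crossing point. The optimised structure has C9-C5 at 2.06 Å at the transition state. The forecast of 2.20 Å for C9-C5 is 0.14 Å longer than the calculated value and counts as a hit. The other forming bond stands at N1-C4 at 2.50 Å. The forecast of 2.50 Å for N1-C4 is exactly the calculated value and counts as a hit. For scale, the path finishes with C9-C5 at 1.51 Å at the product end of the path and N1-C4 at 1.40 Å.

What does it cost to distort the two molecules into that geometry? The electronic distortion energy of partner B at B3LYP-D3(BJ)/def2-SVP in the gas phase, 9.6 kcal/mol, is smaller than that of partner A, 12.4 kcal/mol. Against that cost stands an electronic interaction energy of -24.7 kcal/mol between the two distorted partners at the transition state at B3LYP-D3(BJ)/def2-SVP in the gas phase.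

On to the bonds themselves: charges are IAO charges and bond orders are Wiberg bond orders in the IAO basis, at B3LYP-D3(BJ)/def2-SVP. The two forming bonds show C9-C5 with a bond order of 0.42 at the transition state and N1-C4 with a bond order of 0.19. The old multiple bonds of the partners show C9-N3 with a bond order of 1.35 and C5-C4 with a bond order of 2.45. Charge has moved as well: partner A has given up 0.08 e of charge at the transition state, and partner B has taken up 0.08 e of charge at the transition state.

Now the course of the step. The path runs in one stage, and along the path N1-C4 lags behind C9-C5. The measure of balance between the two forming bonds is a synchronicity of 0.60 at the transition state. How far has each bond come? C9-C5 has covered 40% of the way to its product bond order at the transition state, and N1-C4 has covered 17% of the way to its product bond order. On average the two forming bonds stand at 29% of their change in bond order. The blind forecast that the transition state would be early holds: the saddle point is early.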